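`[C:5]([NH:4][c:1]1[cH:3]c(on1)C)([c:7]1ccc(Oc2ccc(cc2O)Cl)o1)=[O:2]`

On C5 I see O2 and a furan ring, held through C7. On N4 I see H4 and an isoxazole ring, held through C1. Now I look at the whole molecule. `[C:5]([NH:4][c:1]1[cH:3]c(on1)C)([c:7]1ccc(Oc2ccc(cc2O)Cl)o1)=[O:2]`

The furan carries an oxygen bridge at its other carbon beside the ring oxygen. That bridge leads to a benzene ring with a chlorine and a hydroxyl group. This tail stays out at the end of the chain. The isoxazole has C3 on one side of C1, with its hydrogen, and the ring nitrogen on the other. A methyl group sits further round that ring.

What happens here is a turn about the carbon-nitrogen bond in an N-aryl amide. I take C5-N4 as my axis, and I hold the furan and O2 as the reference side. OrbMol v2 (a neural network potential) gave both energies and geometries.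

I have questions before I read anything. Which group faces O2 at each end of the motion? Where do the groups on N4 go at the top? Does N4 stay in one plane? Does the axis bond stretch? Do the neighbouring bonds respond? Does the isoxazole ring simply ride along? What does the crossing cost?

I begin with the ends. In the first minimum C1 stands on the side of O2, and in the second minimum H4 does. Now I follow the turn, angle by angle. At the transition state the dihedral angle O2-C5-N4-H4 comes to 77°; it is about -170° in the first minimum and about 5° in the second minimum. The torsion angle O2-C5-N4-C1 is about 0° in the first minimum, -55° at the saddle point and about -145° in the second minimum. I picture the top from these angles. At the transition state both groups on N4 lean toward O2, one on each face of the carbonyl plane.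

Next I check the nitrogen. The sum of the three bond angles at N4 is 360° in the first minimum, about 340° at the saddle point and 354° in the second minimum. Then I read the bonds along the chain, starting at the axis. C5-N4 moves from 1.38 Å through 1.45 Å in the transition structure to 1.40 Å. C5-C7 passes from 1.47 Å through 1.44 Å at the saddle point to 1.46 Å. C5-O2 measures 1.20 Å in the transition structure, against 1.21 Å in the first minimum and 1.21 Å in the second minimum.

I still have the isoxazole ring to settle. The group joined through C1-N4 turns as well. The twist about C1-N4 (zero when flat) moves from about 5° through about 35° in the transition structure to about 5°.

I have the shape at all three points. The potential imitates ωB97M-V in def2-TZVPD. Now I turn to the energies. Values are gas-phase electronic energy, measured from the starting form. Going up, I find a barrier of 13.3 kcal/mol. A single starting conformer stands behind the barrier. The second minimum sits 6.3 kcal/mol above the first. From there the molecule faces 7.0 kcal/mol for the reverse step. I note one limit on the path itself. Just one of the two paths over the top was followed.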